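Question: for the ring closure `Cl[C:9](=[CH2:5])[CH:8]=[O:7].C1CO[CH:6]=[CH:2]C1>>Cl[C:9]1=[CH:8][O:7][C@@H:2]2CCCO[C@@H:6]2[CH2:5]1`, how high is the barrier, how long are the two new bonds at the transition state, and where on the path does that transition state lie?

The forecaster could see the two drawn reactants, the drawn product, the list of bonds that change and the method to be used. It could see no energy, no distance and no bond order of the calculation. The drawn structures already say this much. Partner A is `[CH2:5]=[C:9](Cl)[CH:8]=[O:7]`, which bears C5, O7, C8 and C9, and partner B is `[CH:2]1=[CH:6]OCCC1`, which bears C2 and C6. In partner A the methylene carbon C5 is doubly bonded to C9, C9 carries the chlorine and the aldehyde carbon C8, and C8 is doubly bonded to O7. In partner B the carbon C6 is bonded to the ring oxygen and doubly bonded to C2. Two bonds form, C5-C6 and O7-C2, so a new ring closes, and the reacting atoms make a ring of six in an endo arrangement.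

The forecaster reasoned that the aldehyde oxygen and the chlorine pull electron density out of the four-atom unit of partner A, and that the ring oxygen pushes density into the double bond of partner B. It reasoned that C2 would be the electron-rich carbon of that double bond, and that C5 would be the most electrophilic end of the other partner. To the forecaster the given connectivity, with C2 going to O7, was the less natural pairing, so it expected the help from charge transfer to be weakened. The barrier should on this reasoning lie somewhat above that of an ideally paired addition. The forecaster thought that the opposed polarities would keep the two forming bonds at comparable advancement. It expected the carbon-carbon distance to be somewhat the shorter of the two, since the carbon-oxygen bond should still sit proportionally further from its final length. The transition state was expected to be central.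

Now the calculation, beginning with the geometry of the saddle point. The optimised structure has a C5-C6 distance of 1.92 Å at the transition state, and the forecast of 2.12 Å for C5-C6 came out 0.20 Å too long. The second contact shows an O7-C2 distance of 2.27 Å; here the forecast of 2.28 Å for O7-C2 came out 0.01 Å too long, which counts as a hit. For reference, the finished ring has a C5-C6 distance of 1.53 Å at the product end of the path and an O7-C2 distance of 1.43 Å.

How far have the bonds come in electronic terms? A word on definitions is needed here: the charges are IAO charges and the bond orders are of Wiberg's kind, in the IAO basis, at B3LYP-D3(BJ)/def2-SVP. On that scale the bond order of C5-C6 at the transition state, 0.53, is larger than that of O7-C2, 0.26. Counted against the product, C5-C6 has covered 53% of the way to its product bond order at the transition state, while O7-C2 has covered 28% of the way to its product bond order. The two forming bonds are thus less evenly advanced than the forecaster expected. The skeleton between the two contacts is caught in the middle of its rearrangement, with C5-C9 with a bond order of 1.33 and C9-C8 with a bond order of 1.33. The carbonyl and the alkene of the two partners appear as C8-O7 with a bond order of 1.54 and C6-C2 with a bond order of 1.35. As a whole, the two forming bonds have made 41% of their change in bond order on average. On the position along the path: the blind forecast that the transition state would be central holds: the transition state is central.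

The electron flow between the molecules can be read from the fragment charges, where partner A has taken up 0.24 e of charge at the transition state. The frontier orbitals point the same way, because the gap from the HOMO of partner A to the LUMO of partner B at B3LYP-D3(BJ)/def2-SVP, 8.5 eV, is larger than the gap from the HOMO of partner B to the LUMO of partner A at B3LYP-D3(BJ)/def2-SVP, 3.6 eV.

The energy remains, and its convention comes with it: barriers are counted from the separated molecules; unless something else is named they are given in enthalpy, in the gas phase, at ωB97M-V/def2-TZVP//B3LYP-D3(BJ)/def2-SVP. The product side is reached with a reaction energy of -28.1 kcal/mol in enthalpy between the separate, relaxed molecules of the two sides at ωB97M-V/def2-TZVP//B3LYP-D3(BJ)/def2-SVP in the gas phase. The climb to the saddle point comes out as a barrier of 29.1 kcal/mol in enthalpy above the separated molecules at ωB97M-V/def2-TZVP//B3LYP-D3(BJ)/def2-SVP in the gas phase. The blind forecast of 20.5 kcal/mol for the barrier in enthalpy above the separated molecules at ωB97M-V/def2-TZVP//B3LYP-D3(BJ)/def2-SVP in the gas phase came out 8.6 kcal/mol too low.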